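Start with what the drawing gives you: `Br[C:7]([CH:6]=[CH2:3])=[CH2:1].c1ccc(CC[CH:4]=[O:2])cc1>>Br[C:7]1=[CH:6][CH2:3][C@@H:4](CCc2ccccc2)[O:2][CH2:1]1`. Which groups sit at the reacting atoms? The bromine stands on C7, the carbon next to C1, and C1 and C3 are the two ends of the diene `[CH2:3]=[CH:6][C:7](=[CH2:1])Br`. The aldehyde brings C4 and O2, and C4 carries the chain. Two bonds form, C3-C4 and C1-O2, and a ring of six atoms closes. C7-C1, C3-C6 and C4-O2 drop to single bonds, and C6-C7 rises to a double bond.

What do we change? The benzyl member uses `[O:2]=[CH:4]CCc1ccccc1`, where two methylene groups stand between C4 and a phenyl ring. The 4-bromophenyl member uses `[O:2]=[CH:4]Cc1ccc(Br)cc1`, where one methylene group stands between C4 and a ring with bromine at its para position. You can see that the atom next to C4 is a methylene carbon in both aldehydes, so the change sits further off.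

What would you guess from these structures alone? The forecaster reasoned that the bromine-bearing ring would pull on the chain and make the aldehyde carbon a better acceptor. The forecaster expected the benzyl chain to behave like a plain alkyl chain and give the carbonyl little help. It thought the ring of the 4-bromophenyl member could also pick up a weak contact with the diene. The forecaster expected the 4-bromophenyl member to have the lower barrier. It reasoned that a saturated carbon would weaken the effect on its way to C4.

Here the level is ωB97M-V/def2-TZVP//B3LYP-D3(BJ)/def2-SVP in the gas phase, energies are told in electronic energy and a barrier is measured from the separated molecules, save where something else is named. Which member has which barrier? The blind forecast that the 4-bromophenyl member would have the lower barrier holds: the barrier in electronic energy above the separated molecules at ωB97M-V/def2-TZVP//B3LYP-D3(BJ)/def2-SVP in the gas phase for the 4-bromophenyl member, 24.6 kcal/mol, is lower than that for the benzyl member, 28.2 kcal/mol. The barrier in electronic energy above the separated molecules at ωB97M-V/def2-TZVP//B3LYP-D3(BJ)/def2-SVP in the gas phase of the 4-bromophenyl member lies 3.6 kcal/mol below that of the benzyl member. The blind forecast of 1.5 kcal/mol for the gap by which the 4-bromophenyl member would lie below the other, both barriers taken in electronic energy above the separated molecules at ωB97M-V/def2-TZVP//B3LYP-D3(BJ)/def2-SVP in the gas phase, came out 2.1 kcal/mol too small.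

Where does each member end up? The reaction energy in electronic energy between the separate, relaxed molecules of the two sides at ωB97M-V/def2-TZVP//B3LYP-D3(BJ)/def2-SVP in the gas phase for the benzyl member, -29.7 kcal/mol, and that for the 4-bromophenyl member, -29.8 kcal/mol, are about the same.

Now take the transition states, both endo. Bond orders are Wiberg bond orders in the IAO basis, at B3LYP-D3(BJ)/def2-SVP. The transition state is central in both members. How far have the forming bonds come? The mean share of their change in bond order that the two forming bonds have made at the transition state of the benzyl member, 43%, and that at the transition state of the 4-bromophenyl member, 42%, are about the same.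

Next, the lengths, one bond at a time. The chain hangs on C4, and the new bond at that carbon is C3-C4. C3-C4 at the transition state of the benzyl member, 2.08 Å, is longer than that bond at the transition state of the 4-bromophenyl member, 2.04 Å. The other new bond closes at the oxygen. C1-O2 at the transition state of the 4-bromophenyl member, 2.04 Å, is longer than that bond at the transition state of the benzyl member, 1.97 Å. How evenly do the two bonds change? The synchronicity at the transition state of the 4-bromophenyl member, 0.87, is smaller than that at the transition state of the benzyl member, 0.95.

Does the C1-O2 distance at the transition state go along with the barrier in this pair?

In this pair the lower barrier in electronic energy above the separated molecules at ωB97M-V/def2-TZVP//B3LYP-D3(BJ)/def2-SVP in the gas phase goes with the longer C1-O2 distance at the transition state.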